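`O=C1CC[N+:7](=[CH2:2])[N-:9]1.C[CH:1]=[CH2:3]>>C[C@@H:1]1[N:9]2C(=O)CC[N:7]2[CH2:2][CH2:3]1`

`O=C1CC[N+:7](=[CH2:2])[N-:9]1.O=[N+]([O-])[CH:1]=[CH2:3]>>O=C1CC[N:7]2[CH2:2][CH2:3][C@@H:1]([N+](=O)[O-])[N:9]12`

The two reactions drawn here belong to one class: read from left to right, each is a 1,3-dipolar cycloaddition of an azomethine imine to an alkene.

The single change between the two drawings is the group on C1: a methyl group in the methyl member, and a nitro group, bound through its nitrogen, in the nitro member. The azomethine imine is the same in both. Its five-membered ring holds N7, N9, a carbonyl carbon and two methylene carbons. N9, bearing the formal negative charge, is bonded to the carbonyl carbon, and N7, bearing the formal positive charge, carries the exocyclic methylene carbon C2 through a double bond. The alkene is propene in the methyl member and nitroethene in the nitro member; in each, C1 is double-bonded to the terminal methylene carbon C3. In both reactions two bonds form, C2-C3 and N9-C1. C2-N7 drops to a single bond, C3-C1 drops to a single bond, and the formal charges on N7 and N9 disappear. The changed group stands directly on an atom that gains a bond. Each product is a neutral bicycle: the new five-membered ring of N7, C2, C3, C1 and N9 shares the N7-N9 bond with the original ring, which keeps its carbonyl group beside N9.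

Either member's barrier starts from the separated molecules; the numbers compared are electronic energies in the gas phase; a gap is called only where it is larger than 1.0 kcal/mol; the geometries come from B3LYP-D3(BJ)/def2-SVP for both levels. Each member's transition state is the exo one; the endo paths are not compared here.

The methyl member comes to a barrier of 9.0 kcal/mol at M06-2X/def2-TZVP, the nitro member to one of 6.0 kcal/mol, a gap of 3.0 kcal/mol with the nitro member as the lower.

The barriers at ωB97M-V/def2-TZVP are 8.3 kcal/mol for the methyl member and 5.6 kcal/mol for the nitro member: the two lie 2.7 kcal/mol apart, and the nitro member has the lower barrier.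

Set against M06-2X/def2-TZVP, ωB97M-V/def2-TZVP moves the methyl member's barrier by -0.7 kcal/mol and the nitro member's by -0.4 kcal/mol; the gap between the two, counted as the nitro member's barrier less the methyl member's, changes from -3.0 kcal/mol to -2.7 kcal/mol, by 0.3 kcal/mol.

Taking the counted pairs of the class together, 262 pairs of 305 reactions, the median size of a barrier's move is 0.7 kcal/mol, that of a gap's move 0.2 kcal/mol; 0.4 kcal/mol or less is the move of eight gaps in ten; the order that is called at M06-2X/def2-TZVP, in 208 pairs, stands at ωB97M-V/def2-TZVP in 200, is turned round in none and is too close to call in 8; this pair is among those counted.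

If a further pair of this class is in question, the gap at ωB97M-V/def2-TZVP is estimated as the gap at M06-2X/def2-TZVP, plus or minus 0.4 kcal/mol in eight cases of ten; a single barrier is another matter: its median move, 0.7 kcal/mol, is at least twice the gap's, 0.2 kcal/mol; how true either level is lies outside these numbers.

This pair's gap moves by 0.3 kcal/mol, within the allowance of 0.4 kcal/mol; and the order stands: the lower barrier is the nitro member's at M06-2X/def2-TZVP and at ωB97M-V/def2-TZVP.

How often such an estimate holds was counted on some computed cases of the class; for further cases it may hold less often.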